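Start with the drawn structures: `Clc1ccc(OC[C:4]#[CH:2])c(CNc2ccccc2Cl)c1.C1CCC([N:8]=[N+:3]=[N-:1])CC1>>Clc1ccc(OC[c:4]2[cH:2][n:8](C3CCCCC3)[n:3][n:1]2)c(CNc2ccccc2Cl)c1`. What do you see on the left? The substrate carries a terminal alkyne, with C2 bearing the hydrogen and C4 bearing a methylene group. That methylene group is tied through an ether oxygen to a chlorinated benzene ring. A second arm on the same ring holds a secondary amine with a chlorophenyl group. The cyclohexyl azide brings a chain of nitrogens: N8 sits on the cyclohexyl ring, N3 stands in the middle and N1 stands at the far end. On the right you find a new five-membered ring. C2, C4, N1, N3 and N8 are its atoms. Which bonds must form? C2-N8 and C4-N1. This is a cycloaddition of an azide to a terminal alkyne that gives the 1,4-triazole.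

What can you say about this with no computer at hand? The forecaster saw the structures, the changing bonds, the method and what was asked, but no number. The forecaster reasoned that neither partner was strongly activated. It reasoned that the propargylic ether carbon would be only a weak inductive acceptor and that the cyclohexyl group would be a simple donor. The forecaster expected the frontier orbital gaps to stay large. It argued that the cost would be mainly the distortion of both partners, with the azide and the alkyne each having to bend. The forecaster inferred its barrier from what like pairs should need.

And the two new bonds? The forecaster reasoned that C2 carried only hydrogen and could therefore approach N8 more closely. It thought that C4 bore the substituent and that its bond to N1 should be the longer of the two at the saddle point. The forecaster guessed a length for each bond, with C2-N8 the shorter.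

Now turn to the calculation. Both energies and geometries were computed with the neural network potential OrbMol v2. The potential was fitted to ωB97M-V/def2-TZVPD. A small network trained on like steps at the potential's target DFT level corrected both geometries and energies. For the energies, the zero is the partners' complex, in gas-phase electronic energy.

How high is the climb? The calculation returns a barrier of 21.6 kcal/mol, and the blind guess of 22.0 kcal/mol for the barrier came out 0.4 kcal/mol too high. What about the step as a whole? For the drawn change you get a reaction energy of -74.7 kcal/mol from start to end of the path. The start is one located arrangement of the partners, in one conformer, which need not be the lowest.

Now look inside the saddle point. GFN2-xTB provided both the charges and the Wiberg bond orders. What do the alkyne carbons look like there? The saddle point shows a bond order of 2.58 for C2-C4. The azide chain carries a bond order of 1.50 for N8-N3 and a bond order of 2.06 for N3-N1. The two new contacts carry a bond order of 0.26 for C2-N8 and a bond order of 0.27 for C4-N1.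

What does a finished bond in the new ring measure? In the product you read a C2-N8 distance of 1.35 Å at the path's end and a C4-N1 distance of 1.35 Å in the path's last minimum.

Now the saddle point again, bond by bond. For the terminal carbon you find C2-N8 of length 2.13 Å at the transition state, and the guess of 2.15 Å for C2-N8 turned out 0.02 Å too long. The other new bond shows C4-N1 measuring 2.13 Å in the transition structure, and the guess of 2.24 Å for C4-N1 was 0.11 Å too long.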